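`COCc1ccc([C:7]#[N+:4][S-:8])cc1.[CH:5]#[CH:2]`

Look at the drawing before anything else. C7 carries a benzene ring, and that ring bears a methoxymethyl group at the opposite position. C7 is joined by a triple bond to N4, N4 carries a positive formal charge, and its neighbour S8 carries a negative one. What sits on the other partner? Only hydrogen: C5 and C2 each hold one, and a triple bond links them. Here is the whole step: `COCc1ccc([C:7]#[N+:4][S-:8])cc1.[CH:5]#[CH:2]>>COCc1ccc(-[c:7]2[n:4][s:8][cH:2][cH:5]2)cc1`. The step drawn here, read from left to right, is a 1,3-dipolar cycloaddition of a nitrile sulfide to an alkyne. Which bonds must form? You can read them off: C7-C5 is one new bond and S8-C2 is the other.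

Now, what would you say with no computer at hand? The forecaster reasoned that the dipole was high in energy and eager to react. It thought the sulfur end large, soft and weakly bound. S8 should reach C2 easily. The forecaster judged the aryl ring on C7 a mild accelerator of the step. The barrier should therefore be low for an unactivated alkyne. And the energy of the whole step? The forecaster reasoned that two new bonds would replace two pi bonds. It also expected a stable ring to replace an unstable, charge-separated dipole. Both changes should push the reaction strongly downhill. The weak sulfur bonds should temper this only slightly.

Now for the calculation. What follows is electronic energy at ωB97M-V/def2-TZVP on geometries from B3LYP-D3(BJ)/def2-SVP in the gas phase wherever nothing else is named, with each barrier counted from the separated molecules. So how high is the climb? The calculation finds a barrier of 10.4 kcal/mol in electronic energy above the separated molecules at ωB97M-V/def2-TZVP//B3LYP-D3(BJ)/def2-SVP in the gas phase. The blind forecast of 12.0 kcal/mol for the barrier in electronic energy above the separated molecules at ωB97M-V/def2-TZVP//B3LYP-D3(BJ)/def2-SVP in the gas phase came out 1.6 kcal/mol too high, which counts as a hit.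

What happens if you keep the geometries and change the method? The barrier in electronic energy above the separated molecules in the gas phase, always with the saddle point and the minima on both sides as optimised at B3LYP-D3(BJ)/def2-SVP, comes to 6.6 kcal/mol at B3LYP-D3(BJ)/def2-SVP, 6.3 kcal/mol at B3LYP-D3(BJ)/6-31G(d), 8.5 kcal/mol at B3LYP-D3(BJ)/def2-TZVP, 7.3 kcal/mol at PBE0-D3(BJ)/def2-TZVP and 10.4 kcal/mol at ωB97M-V/def2-TZVP. Now set each of these beside the level that supplied the geometries. Set against B3LYP-D3(BJ)/def2-SVP, B3LYP-D3(BJ)/6-31G(d)//B3LYP-D3(BJ)/def2-SVP moves the barrier, counted from the separated molecules, by 0.2 kcal/mol, which counts as about the same, both in electronic energy in the gas phase. Next, set against B3LYP-D3(BJ)/def2-SVP, B3LYP-D3(BJ)/def2-TZVP//B3LYP-D3(BJ)/def2-SVP raises the barrier, counted from the separated molecules, by 1.9 kcal/mol, both in electronic energy in the gas phase. Finally, set against B3LYP-D3(BJ)/def2-SVP, PBE0-D3(BJ)/def2-TZVP//B3LYP-D3(BJ)/def2-SVP moves the barrier, counted from the separated molecules, by 0.7 kcal/mol, which counts as about the same, both in electronic energy in the gas phase.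

Where does the step lead? The separate molecules show a -88.0 kcal/mol reaction energy in electronic energy between the separate, relaxed molecules of the two sides at ωB97M-V/def2-TZVP//B3LYP-D3(BJ)/def2-SVP in the gas phase. For the energy of the whole step, the blind forecast of -72.0 kcal/mol for the reaction energy in electronic energy between the separate, relaxed molecules of the two sides at ωB97M-V/def2-TZVP//B3LYP-D3(BJ)/def2-SVP in the gas phase came out 16.0 kcal/mol too high. The path itself has a -83.0 kcal/mol reaction energy in electronic energy between the minima at the two ends of the path at ωB97M-V/def2-TZVP//B3LYP-D3(BJ)/def2-SVP in the gas phase. The same path also has a -75.9 kcal/mol reaction energy in electronic energy between the minima at the two ends of the path at B3LYP-D3(BJ)/def2-SVP in the gas phase.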